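How far does the barrier of the step `Clc1cccc([N:5]=[N+:2]=[N-:6])c1.C[Se][CH:7]=[CH2:9]>>C[Se][C@H:7]1[N:6]=[N:2][N:5](c2cccc(Cl)c2)[CH2:9]1` differ from one level of theory to another when the structures all come from a single optimisation?

N5-C9 forms and N6-C7 forms, and no bond is broken outright. N5-N2 drops to a single bond, and C9-C7 drops to a single bond. The new ring of the product holds N5, N2, N6, C7 and C9, five atoms in all, with the chlorophenyl group on N5 and the methylselenyl group on C7. As drawn, from left to right, this step is a 1,3-dipolar cycloaddition of an azide to an alkene. At the saddle point the reacting atoms form a ring of five atoms.

The saddle point and the minima on both sides were optimised at B3LYP-D3(BJ)/def2-SVP, and every other level is a single point on those geometries. The setting, unless another is named: electronic energy, B3LYP-D3(BJ)/def2-SVP, the gas phase, with a barrier measured from the separated molecules. What does each change of level do to the barrier, and how high is the barrier at each level?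

The dispersion term comes up for inspection at the outset: at B3LYP-D3(BJ)/def2-SVP, in electronic energy, the D3(BJ) dispersion term lowers the barrier, counted from the separated molecules, by 6.6 kcal/mol. Next comes a change of basis set, and from B3LYP-D3(BJ)/def2-SVP to B3LYP-D3(BJ)/6-31G(d)//B3LYP-D3(BJ)/def2-SVP the barrier, counted from the separated molecules, falls by 2.2 kcal/mol; both barriers are in electronic energy in the gas phase. The following level has another functional on the original basis set, and from B3LYP-D3(BJ)/def2-SVP to ωB97X-D/def2-SVP//B3LYP-D3(BJ)/def2-SVP the barrier, counted from the separated molecules, rises by 4.5 kcal/mol; both barriers are in electronic energy in the gas phase. That same functional then appears on another basis set, and from B3LYP-D3(BJ)/def2-SVP to ωB97X-D/def2-TZVP//B3LYP-D3(BJ)/def2-SVP the barrier, counted from the separated molecules, rises by 8.2 kcal/mol; both barriers are in electronic energy in the gas phase. A further functional completes the series, and from B3LYP-D3(BJ)/def2-SVP to ωB97M-V/def2-TZVP//B3LYP-D3(BJ)/def2-SVP the barrier, counted from the separated molecules, rises by 6.0 kcal/mol; both barriers are in electronic energy in the gas phase.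

Now the barriers, in the same order. The geometry's own level gives a barrier that comes to 15.0 kcal/mol above the separated molecules, in electronic energy at B3LYP-D3(BJ)/def2-SVP in the gas phase. Its counterpart free of the dispersion term has a barrier that comes to 21.6 kcal/mol above the separated molecules, in electronic energy at B3LYP/def2-SVP//B3LYP-D3(BJ)/def2-SVP in the gas phase. The change of basis set leads to a barrier that comes to 12.8 kcal/mol above the separated molecules, in electronic energy at B3LYP-D3(BJ)/6-31G(d)//B3LYP-D3(BJ)/def2-SVP in the gas phase. The next functional, on the original basis set, yields a barrier that comes to 19.5 kcal/mol above the separated molecules, in electronic energy at ωB97X-D/def2-SVP//B3LYP-D3(BJ)/def2-SVP in the gas phase. On its other basis set that functional shows a barrier that comes to 23.2 kcal/mol above the separated molecules, in electronic energy at ωB97X-D/def2-TZVP//B3LYP-D3(BJ)/def2-SVP in the gas phase. The final level closes the series with a barrier that comes to 21.0 kcal/mol above the separated molecules, in electronic energy at ωB97M-V/def2-TZVP//B3LYP-D3(BJ)/def2-SVP in the gas phase.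

What of the reaction as a whole, from the separated azide and alkene to the ring? The geometry's own level assigns it a reaction energy that comes to -29.2 kcal/mol between the separate, relaxed molecules of the two sides, in electronic energy at B3LYP-D3(BJ)/def2-SVP in the gas phase. Free of the dispersion term, the step has a reaction energy that comes to -21.5 kcal/mol between the separate, relaxed molecules of the two sides, in electronic energy at B3LYP/def2-SVP//B3LYP-D3(BJ)/def2-SVP in the gas phase. The change of basis set brings a reaction energy that comes to -32.0 kcal/mol between the separate, relaxed molecules of the two sides, in electronic energy at B3LYP-D3(BJ)/6-31G(d)//B3LYP-D3(BJ)/def2-SVP in the gas phase. The next functional shows a reaction energy that comes to -35.0 kcal/mol between the separate, relaxed molecules of the two sides, in electronic energy at ωB97X-D/def2-SVP//B3LYP-D3(BJ)/def2-SVP in the gas phase. Its other basis set yields a reaction energy that comes to -28.7 kcal/mol between the separate, relaxed molecules of the two sides, in electronic energy at ωB97X-D/def2-TZVP//B3LYP-D3(BJ)/def2-SVP in the gas phase. The series ends with a reaction energy that comes to -31.5 kcal/mol between the separate, relaxed molecules of the two sides, in electronic energy at ωB97M-V/def2-TZVP//B3LYP-D3(BJ)/def2-SVP in the gas phase.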